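What could the forecaster see, and what could it not? It had the drawing of the step and the bonds that change: `C[C:9](C)(/[CH:3]=[CH:4]/c1ncco1)[O:5][C:6](C(F)(F)F)=[NH:2]>>C[C:9](C)=[CH:3][C@H:4](c1ncco1)[NH:2][C:6](C(F)(F)F)=[O:5]`. It had the level and the medium as names, and it had no number of any calculation: no energy, no length, no bond order. The step drawn here, read from left to right, is a [3,3]-sigmatropic rearrangement of an allylic imidate to an amide (the Overman type). The drawing itself settles a few things. N2 is doubly bonded to C6, which also carries O5 and the trifluoromethyl group. O5 is bound to C9, a carbon with two methyl groups. C9 is joined to C3, which is doubly bonded to C4, the carbon that bears the oxazole ring. N2-C4 forms and O5-C9 breaks, while C6-O5 rises to a double bond, N2-C6 drops to a single bond, C9-C3 rises to a double bond and C3-C4 drops to a single bond.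

What has to be known is plain enough: how long each of the two bonds is at the top of the path, where that top stands between the two ends, and how high it is. The forecaster reasoned that the trifluoromethyl group on C6 would ease the cleavage of O5-C9. It reasoned that the two methyl groups on C9 would stabilise the breaking of that bond. The forecaster expected the new amide carbonyl to make the step exergonic. It pictured a dissociative transition state. The forecaster expected the carbon-oxygen bond to be stretched there and the nitrogen-carbon bond to be long. It concluded that an exergonic step with both bonds in mid-change should have a central transition state. The forecaster judged the barrier from these same features.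

Each of these claims needs its own test. The saddle point has the reacting atoms in a ring of six atoms, a chair. How long is O5-C9 there? The reactant has an O5-C9 distance of 1.48 Å at the reactant end of the path, and the saddle point has an O5-C9 distance of 2.18 Å at the transition state. The forecast of 2.02 Å for O5-C9 turned out 0.16 Å too short. And the bond still being made? The optimised structure has an N2-C4 distance of 2.33 Å. The forecast of 2.28 Å for N2-C4 turned out 0.05 Å too short, which counts as a hit. The path ends with an N2-C4 distance of 1.46 Å at the product end of the path.

What motion carries the structure across the top? The saddle point has a single imaginary frequency of 262i cm-1. Of the stretching of the two forming and breaking bonds in the imaginary mode, N2-C4 makes up 50%.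

Distances give no bonding, so the next thing to settle is the measure. The bond orders are of Wiberg's kind, in the IAO basis and the charges are IAO charges, at B3LYP-D3(BJ)/def2-SVP. The saddle point has a bond order of 0.22 for N2-C4 at the transition state and a bond order of 0.22 for O5-C9. Around C6 the structure has a bond order of 1.44 for C6-O5 and a bond order of 1.53 for N2-C6. Around C3 stand a bond order of 1.40 for C9-C3 and a bond order of 1.46 for C3-C4. How far has each of the two main bonds come? N2-C4 has covered 23% of the way to its product bond order, while O5-C9 has covered 75% of the way to its product bond order. On average the two forming and breaking bonds stand at 49% of their change in bond order, with a synchronicity of 0.47 at the transition state. The blind forecast that the transition state would be central holds: the transition state is central. Over the course of the path, along the path N2-C4 lags behind O5-C9, and the path has a single stage.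

What about the charges at the breaking bond? Its oxygen has a charge of -0.33 e on O5 at the reactant end of the path, then a charge of -0.48 e on O5 at the transition state. Its carbon has a charge of 0.24 e on C9 at the reactant end of the path, then a charge of 0.20 e on C9 at the transition state.

Only the energy remains, and an energy means nothing until its reference is fixed. Here the level is ωB97M-V/def2-TZVP//B3LYP-D3(BJ)/def2-SVP in the gas phase, energies are told in electronic energy and a barrier is measured from the minimum at the reactant end of the path, save where something else is named. The balance of the whole step is a reaction energy that comes to -10.9 kcal/mol between the minima at the two ends of the path, in electronic energy at ωB97M-V/def2-TZVP//B3LYP-D3(BJ)/def2-SVP in the gas phase. How high, then, is the top? One set of structures, the saddle point and the minima on both sides as optimised at B3LYP-D3(BJ)/def2-SVP, gives a barrier in electronic energy above the minimum at the reactant end of the path in the gas phase of 25.3 kcal/mol at B3LYP-D3(BJ)/def2-SVP, 28.2 kcal/mol at B3LYP/6-31G(d), 34.8 kcal/mol at M06-2X/def2-TZVP, 29.0 kcal/mol at PBE0-D3(BJ)/def2-TZVP and 32.4 kcal/mol at ωB97M-V/def2-TZVP. The blind forecast of 24.0 kcal/mol for the barrier in electronic energy above the minimum at the reactant end of the path at ωB97M-V/def2-TZVP//B3LYP-D3(BJ)/def2-SVP in the gas phase turned out 8.4 kcal/mol too low.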